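`CO[C:7]1=[N:4][C@@H:3](c2ccc(Br)cc2)[CH2:9]1>>CO[C:7](/[N:4]=[CH:3]/c1ccc(Br)cc1)=[CH2:9]`

`CO[C:7]1=[N:4][C@H:3](C2OCCO2)[CH2:9]1>>CO[C:7](/[N:4]=[CH:3]/C1OCCO1)=[CH2:9]`

The pair shown is made of two reactions of a single class: from left to right as drawn, a four-electron ring opening of a 1-azetine each time.

The 4-bromophenyl member and the 1,3-dioxolan-2-yl member share one skeleton and one change of bonds. Each left-hand side is a four-membered ring bearing a methoxy group and one further group. Around that ring run C3, N4, C7 and C9, with a double bond between N4 and C7, and the methoxy group stands on C7. Each right-hand side is an open chain running from C9 through C7 and N4 to C3. The C9-C3 bond breaks, which opens the ring. C9-C7 rises to a double bond, N4-C3 rises to a double bond, and C7-N4 drops to a single bond. The two members differ in one group, which stands directly on C3, an atom whose bonds change. In the 4-bromophenyl member this group is a benzene ring carrying bromine opposite its point of attachment. In the 1,3-dioxolan-2-yl member it is a five-membered ring with two oxygen atoms, attached through the carbon between them. On the left-hand side, C3 holds the group as a saturated ring carbon bonded to N4 and C9. On the right-hand side, C3 holds it as the carbon end of the N4-C3 double bond.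

Two reaction energies within 1.0 kcal/mol of each other are too close to call; otherwise the more negative one is named as the lower; both reaction energies are defined alike: the difference between the reactant and the product, each at its lowest located minimum, with the left-hand side subtracted; the reaction energies compared are electronic ones, for the gas phase; the same structures, those optimised at B3LYP-D3(BJ)/def2-SVP, are used at both levels.

The 4-bromophenyl member's reaction energy at B3LYP-D3(BJ)/def2-SVP amounts to -6.0 kcal/mol, the 1,3-dioxolan-2-yl member's to 4.5 kcal/mol: a difference of 10.5 kcal/mol, and the 4-bromophenyl member lies lower.

At ωB97M-V/def2-TZVP, 1.1 kcal/mol is computed as the reaction energy of the 4-bromophenyl member, 9.1 kcal/mol as that of the 1,3-dioxolan-2-yl member; the 4-bromophenyl member's reaction energy is the lower of the two, by 8.0 kcal/mol.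

Run the 1,3-dioxolan-2-yl member's reaction forwards and the 4-bromophenyl member's backwards, on paper: the energy of that exchange is the 1,3-dioxolan-2-yl member's reaction energy less the 4-bromophenyl member's.

From B3LYP-D3(BJ)/def2-SVP to ωB97M-V/def2-TZVP, +7.1 kcal/mol is the shift of the 4-bromophenyl member's reaction energy and +4.6 kcal/mol that of the 1,3-dioxolan-2-yl member's; the difference between the two changes by 2.5 kcal/mol, from +10.5 kcal/mol to +8.0 kcal/mol.

From 336 reactions of this class 399 pairs were formed and counted: a pair's difference changes by a median of 0.8 kcal/mol, against 5.2 kcal/mol for a reaction energy alone, both as sizes; in eight pairs out of ten the change is 1.6 kcal/mol or less; a lower member is named at B3LYP-D3(BJ)/def2-SVP in 308 pairs; at ωB97M-V/def2-TZVP that member stays lower in 261, gives way in none, and the call is too close in 47; that count includes this pair.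

If a further pair from the class is to be judged, the difference at B3LYP-D3(BJ)/def2-SVP serves as the estimate at ωB97M-V/def2-TZVP, to within 1.6 kcal/mol eight times out of ten; in 261 of the 308 ranked pairs the lower member stays the same; single reaction energies are shifted at least twice as much, 5.2 kcal/mol against 0.8 kcal/mol in the median; the counts compare one setting with the other and give no verdict on either level.

For this pair the rule is off by 2.5 kcal/mol, a miss outside the 1.6 kcal/mol that covers eight pairs in ten; at B3LYP-D3(BJ)/def2-SVP as at ωB97M-V/def2-TZVP, the lower reaction energy belongs to the 4-bromophenyl member.

How often such an estimate holds was counted on some computed cases of the class; for further cases it may hold less often.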